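What does this molecule have to do to get from one side of the arrow to the other: `c1coc([C:4](/[CH:3]=[CH:8]\[CH:5]=[CH2:7])=[O:9])n1>>c1coc([C:4]2=[CH:3][CH:8]=[CH:5][CH2:7][O:9]2)n1`?

The one bond to make is C7-O9, and no pair of atoms joined on the left comes apart on the right. As drawn, from left to right, this step is a 6 pi electrocyclic ring closure. Take the left side atom by atom. It is a ketone: C4 carries O9 as its carbonyl oxygen, and C4 is also bonded to a carbon of the oxazole, the one that lies between the ring oxygen and the ring nitrogen. From C4 a chain of four carbons runs on, C3, C8, C5 and C7, with double bonds at C3-C8 and C5-C7. C3, C8 and C5 each bear one hydrogen, and C7 is a terminal methylene with two. The C3-C8 double bond is drawn cis, with C4 and C5 on one side of it. The right side is a six-membered ring with one oxygen in it, a pyran. C4-O9 drops to a single bond. C3-C8 drops to a single bond, and C5-C7 drops to a single bond. C3-C4 rises to a double bond, and C5-C8 rises to a double bond. On the right, C7 is a methylene bonded to O9 and C5.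

The geometries are those optimised in the gas phase, and a solvent model enters by single-point energies on them; every barrier here is an electronic energy at B3LYP-D3(BJ)/def2-SVP; a barrier is counted from the reactant at its lowest located minimum. This step has a barrier of 22.5 kcal/mol in a conductor-like polarizable continuum model of acetonitrile and one of 21.8 kcal/mol in the SMD (solvation model based on density) continuum model of acetonitrile: the change of model shifts the barrier by -0.7 kcal/mol. Taking the 134 counted steps of the class together, the shifts centre on a median of -0.7 kcal/mol, with eight of ten inside -0.9 kcal/mol to -0.5 kcal/mol; this step belongs to those counted and lies within that span. With a further step of the class in view, the barrier in the SMD model of acetonitrile is estimated as the one in the conductor-like model of acetonitrile less 0.7 kcal/mol, the margin being 0.2 kcal/mol (so far does the span reach from its median); the margin tells how well the one model's barrier can stand in for the other's, nothing on either model's accuracy. For the step at hand, 22.5 kcal/mol less 0.7 kcal/mol gives 21.8 kcal/mol, the very value computed in the SMD model of acetonitrile, to the tenth; had nothing been taken off, 0.7 kcal/mol would lie between the two.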